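`O=[N+]([O-])c1ccc(/[C:8]([CH:9]=[CH2:10])=[CH:1]/[CH:6]=[CH:4]\[CH3:3])cc1>>O=[N+]([O-])c1ccc([C:8](=[CH:9]/[CH3:10])/[CH:1]=[CH:6]\[CH:4]=[CH2:3])cc1`

`CCOC(=O)/[C:8]([CH:9]=[CH2:10])=[CH:1]/[CH:6]=[CH:4]\[CH3:3]>>CCOC(=O)[C:8](=[CH:9]/[CH3:10])/[CH:1]=[CH:6]\[CH:4]=[CH2:3]`

The two reactions drawn here belong to one class: read from left to right, each is a [1,7]-sigmatropic hydrogen shift.

One group is the single change between the two structures: the 4-nitrophenyl member has a benzene ring on C8 with a nitro group opposite the point of attachment, and the ethoxycarbonyl member has an ethyl ester joined to C8 through its carbonyl carbon. The rest of the two molecules is the same. Each is an open chain of seven carbons, running C10, C9, C8, C1, C6, C4, C3, with double bonds between C10 and C9, between C8 and C1, and between C6 and C4. C10 is a methylene end, and C3 is a methyl group that carries H3.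

In both members H3 passes from one end of the chain to the other: H3-C3 breaks and H3-C10 forms. The double bonds shift along the chain in the same step. C3-C4 rises to a double bond, as do C6-C1 and C8-C9; C4-C6 drops to a single bond, as do C1-C8 and C9-C10.

The changed group sits on C8, an atom that neither gains nor loses a bond to hydrogen. C8 is joined to C9, which is the neighbour of C10, and it stands four bonds from C3. Each product is an isomer of its reactant, with the group still on C8, a methylene end at C3 and a methyl group at C10.

The geometries come from the gas phase for both media; a barrier means, for both members, the height above the reactant at its lowest located minimum; every barrier below is an electronic energy at B3LYP-D3(BJ)/def2-SVP; a gap is called only where it is larger than 1.0 kcal/mol.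

In the gas phase one finds a barrier of 21.7 kcal/mol for the 4-nitrophenyl member and of 20.7 kcal/mol for the ethoxycarbonyl member; the gap, 1.0 kcal/mol, is too close to call.

In a conductor-like polarizable continuum model of acetonitrile the barrier is 22.2 kcal/mol for the 4-nitrophenyl member and 21.1 kcal/mol for the ethoxycarbonyl member; between the two lies a gap of 1.1 kcal/mol, the ethoxycarbonyl member being the lower.

From the gas phase to the conductor-like model of acetonitrile the 4-nitrophenyl member's barrier moves by +0.5 kcal/mol and the ethoxycarbonyl member's by +0.4 kcal/mol; the ethoxycarbonyl member's barrier less the 4-nitrophenyl member's makes a gap of -1.0 kcal/mol before the change and of -1.1 kcal/mol after, a move of 0.1 kcal/mol.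

Among 164 counted pairs that 66 reactions of the class form, a gap moves by 0.1 kcal/mol in the median where a barrier moves by 0.5 kcal/mol (sizes alone), and by 0.5 kcal/mol or less in eight pairs of ten; 102 of the pairs have a gap that is called in the gas phase: in the conductor-like model of acetonitrile the order is kept in 95 of these, turned round in none and too close to call in 7; this pair is one of those counted.

Where a further pair of the class comes in, the estimate of the gap in the conductor-like model of acetonitrile is the gap in the gas phase, to within 0.5 kcal/mol in eight cases of ten; the barriers themselves move at least twice as far: 0.5 kcal/mol in the median against 0.1 kcal/mol; none of these numbers says how accurate the continuum model is.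

Here the gap moves by 0.1 kcal/mol, which is within the allowance of 0.5 kcal/mol; in the gas phase the two are too close to call; in the conductor-like model of acetonitrile the ethoxycarbonyl member has the lower barrier.

How often such an estimate holds was counted on some computed cases of the class; for further cases it may hold less often.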